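`COC[C:8]1=[CH:1][CH:7]=[CH:4]C[CH2:5]1`

A methoxymethyl group sits on C8, and the neighbouring ring carbon C5 carries the migrating hydrogen H5, in the step drawn as `COC[C:8]1=[CH:1][CH:7]=[CH:4]C[CH2:5]1>>COC[C:8]1=[CH:5]C[CH2:4][CH:7]=[CH:1]1`. The step drawn here, read from left to right, is a [1,5]-sigmatropic hydrogen shift. The reactant, `COC[C:8]1=[CH:1][CH:7]=[CH:4]C[CH2:5]1`, is a six-membered carbon ring holding a conjugated diene: C8-C1 and C7-C4 are the double bonds, and C1-C7 is the single bond between them. C8 stands at one end of this diene and bears the methoxymethyl group, attached through that group's methylene carbon, with a methyl group on its oxygen. C8 carries no hydrogen, while C1, C7 and C4 carry one each. C5 is a methylene carbon, with H5 and another hydrogen, and it is bonded to C8. An unlabelled methylene carbon bridges C5 and C4 and closes the ring; it takes no part in the bond changes. The path of the shift runs from C5 through C8, C1 and C7 to C4, across the whole diene. The H5-C5 bond breaks and the H5-C4 bond forms, with H5 passing from one ring carbon to the other. In the same step, C5-C8 rises to a double bond and C1-C7 rises to a double bond, while C8-C1 drops to a single bond and C7-C4 drops to a single bond. The product, `COC[C:8]1=[CH:5]C[CH2:4][CH:7]=[CH:1]1`, is again a cyclohexadiene: C4 is now the methylene carbon that holds the former H5, C5 bears a single hydrogen, and C8, still with its methoxymethyl group, stands inside the new diene. Barriers from the reactant at its lowest located minimum, in electronic energy, in the gas phase, on geometries optimised at B3LYP-D3(BJ)/def2-SVP. This step's barrier is 44.2 kcal/mol at B3LYP-D3(BJ)/def2-SVP and 44.9 kcal/mol at B3LYP-D3(BJ)/def2-TZVP: it moves by +0.7 kcal/mol. The 502 steps of its class computed alike show +1.4 kcal/mol in the median for that change, eight of ten between +0.7 kcal/mol and +1.9 kcal/mol: this step lies at the lower edge of that span. A next step of this class computed alike: its barrier at B3LYP-D3(BJ)/def2-SVP plus the class's median, give or take 0.7 kcal/mol, is what to expect at B3LYP-D3(BJ)/def2-TZVP: it held in eight of ten or more of these steps. Tried on this step: 45.6 kcal/mol expected, 44.9 kcal/mol found at B3LYP-D3(BJ)/def2-TZVP: off by 0.7 kcal/mol, inside the allowance.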